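The drawing of the step, `[cH:8]1[cH:5][n:10][n:4][cH:11][n:1]1.O=[N+]([O-])/[CH:6]=[CH:9]/C1CC1>>O=[N+]([O-])[C@@H:6]1[C@H:11]2[N:4]=[N:10][C@H:5]([CH:8]=[N:1]2)[C@H:9]1C1CC1`, places a nitro group on C6 and a cyclopropyl group on C9, the two carbons of the alkene double bond, and each of these carbons also carries one hydrogen. The step drawn here, read from left to right, is a Diels-Alder reaction of an azine with an alkene or allene. The azine `[cH:8]1[cH:5][n:10][n:4][cH:11][n:1]1` is a triazine: a six-membered ring of three carbons and three nitrogens, two of which, N4 and N10, are bonded to each other. Its reacting carbons are C5 and C11, which stand opposite each other in the ring and each carry one hydrogen. In the alkene `O=[N+]([O-])/[CH:6]=[CH:9]/C1CC1`, the nitro and cyclopropyl groups are drawn trans across the double bond. The product `O=[N+]([O-])[C@@H:6]1[C@@H:11]2[N:1]=[CH:8][C@@H:5]([N:10]=[N:4]2)[C@H:9]1C1CC1` is a single bicyclic molecule. Two bonds form: C5-C9 and C11-C6. No pair of bonded atoms comes apart in the drawing. C9-C6 drops to a single bond. In the former azine ring, N10-N4 and C8-N1 each rise to a double bond, while C5-N10, N4-C11, C8-C5 and C11-N1 each drop to a single bond. C5 and C11 are the bridgehead carbons of the product, linked by three bridges of two atoms each: N4 and N10, N1 and C8, C6 and C9. Each of C5, C6, C9 and C11 is drawn as a stereocentre in the product. In this class two molecules become one; each reaction energy is the difference between the separate, relaxed molecules of the two sides: what the product side has, less what the reactant side has; geometries, harmonic frequencies and energies are all computed at B3LYP-D3(BJ)/def2-SVP in the gas phase. This step's reaction energy: -11.7 kcal/mol in electronic energy, -7.9 kcal/mol with zero-point energy; the correction is +3.8 kcal/mol. Joining two molecules into one turns part of their free motion into vibrations; each vibration holds zero-point energy even at absolute zero, and the product side carries more of that energy. Leaving the class aside and counting all 22,029 computed steps in which two molecules become one, none larger than 28 non-hydrogen atoms, around a median of +4.5 kcal/mol, four in five of the corrections lie from +3.4 kcal/mol to +5.6 kcal/mol; for a similar step of a class not counted here: add 4.5 kcal/mol to its electronic reaction energy; margin 1.1 kcal/mol. That margin comes from the classes counted, most of them cycloadditions, and holds less often outside them. Narrowed to this class (586 counted steps) the median correction is +4.1 kcal/mol and four in five fall between +3.6 kcal/mol and +4.6 kcal/mol; this step's own correction lies inside that range. For a further step of the class: add 4.1 kcal/mol to its electronic reaction energy to obtain the one with zero-point energy; margin 0.5 kcal/mol (how far that range reaches from its median); neither margin says how accurate a reaction energy is at this level: each measures the spread of the correction. The coarser rule, worked on this step, gives -7.2 kcal/mol where the calculation has -7.9 kcal/mol: 0.7 kcal/mol apart, inside the coarser rule's margin of 1.1 kcal/mol. The class's rule on this step: -11.7 kcal/mol plus 4.1 kcal/mol gives -7.6 kcal/mol, 0.3 kcal/mol from the computed -7.9 kcal/mol, inside the class's margin of 0.5 kcal/mol; on this step the class's rule is the closer of the two.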